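Bonds to account for in `C[C:8]1=[C:9](C(=O)C(F)(F)F)[N:3](C)[C:4](=[O:2])[C:1]1=O>>C[C:8](/[C:9](C(=O)C(F)(F)F)=[N:3]/C)=[C:1]=O.[C-:4]#[O+:2]`: N3-C4 and C4-C1 break, and no bond forms between atoms that were apart in the reactant. As drawn, from left to right, this step is a loss of carbon monoxide from a pyrrole-2,3-dione to an imidoylketene.

Notes on the left side. There is one molecule, built on a five-membered ring of one nitrogen and four carbons. N3 carries a methyl group and is bonded to C4 and C9. C4 is a carbonyl carbon, double-bonded to O2, and it is joined to C1, a second carbonyl carbon. C1 is joined to C8, and C8 is double-bonded to C9. C8 carries a methyl group. C9 carries a trifluoroacetyl group, a further carbonyl carbon with a trifluoromethyl group on it.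

Now the right side, which has two molecules. The larger one is an open chain, the ring having lost the C4 unit. N3-C9 rises to a double bond, and N3 now has two neighbours, C9 and its methyl group. That gives the imine part of the molecule, with C9 also bonded to the trifluoroacetyl group. C8-C9 drops to a single bond. C1-C8 rises to a double bond. C8, C1 and the oxygen on C1 make up the ketene unit, with C1 at its centre, doubly bonded on both sides, and C8 as its substituted end, bearing the methyl group and C9. The smaller molecule holds just C4 and O2: it is carbon monoxide, drawn with a triple bond between them, a formal negative charge on C4 and a formal positive charge on O2.

Each reaction energy is taken between the separate, relaxed molecules of the two sides; all energies are electronic energies in the gas phase; the geometries come from B3LYP-D3(BJ)/def2-SVP and stay the same at both levels. For this step the calculation gives a reaction energy of 42.8 kcal/mol at B3LYP-D3(BJ)/def2-SVP and of 30.6 kcal/mol at ωB97M-V/def2-TZVP: the reaction energy shifts by -12.2 kcal/mol. Among the 226 steps counted for this class, the same change of level shifts the reaction energy by -10.5 kcal/mol in the median, by -11.2 kcal/mol to -9.6 kcal/mol in eight of ten; this step, one of those counted, lies under that span. With a further step of this class in hand, take 10.5 kcal/mol off the value at B3LYP-D3(BJ)/def2-SVP, and the result estimates its reaction energy at ωB97M-V/def2-TZVP, usually to within 0.9 kcal/mol, that span's farthest reach from its median; that margin is on the change of level alone. Worked on this step, 42.8 kcal/mol less 10.5 kcal/mol makes 32.3 kcal/mol; the calculation at ωB97M-V/def2-TZVP has 30.6 kcal/mol; 1.7 kcal/mol apart, outside the margin.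

How often such an estimate holds was counted on some computed cases of the class; for further cases it may hold less often.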